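Notes to self, matched pair.

Methyl member: `C[C:5]1=[CH:2][CH:7]=[CH:4]C1.C[CH:8]=[O:3]>>C[C@@:5]12C[C@@H:4]([CH:7]=[CH:2]1)[C@H:8](C)[O:3]2`.

Methoxycarbonyl member: `COC(=O)[C:5]1=[CH:2][CH:7]=[CH:4]C1.C[CH:8]=[O:3]>>COC(=O)[C@@:5]12C[C@@H:4]([CH:7]=[CH:2]1)[C@H:8](C)[O:3]2`.

The two reactions drawn here belong to one class: read from left to right, each is a hetero-Diels-Alder reaction of a diene with a heterodienophile.

One group differs: C5 carries a methyl group in the methyl member and a methoxycarbonyl group, attached through its carbonyl carbon, in the methoxycarbonyl member. Everything else in the two drawings is identical. The diene is a substituted cyclopentadiene: C5 double to C2, C2 single to C7, C7 double to C4, and a ring methylene linking C4 back to C5. The partner in both is acetaldehyde, with C8 double to O3 and a methyl group on C8. Two bonds form: C4-C8 and C5-O3. No bond is drawn as breaking. C2-C5, C4-C7 and C8-O3 drop to single bonds, and C7-C2 rises to a double bond. The varied group sits directly on C5, an atom that gains a bond. Each product is a bicycle: a six-membered ring of C5, C2, C7, C4, C8 and O3, with the ring methylene bridging C4 and C5. In it, C5 is bonded to O3, C2, the methylene and the varied group, and C8 keeps its methyl group.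

Two barriers that lie 1.0 kcal/mol or less apart count as too close to call; both members' barriers are counted from the separated molecules; every barrier below is an electronic energy in the gas phase; one set of geometries, from B3LYP-D3(BJ)/def2-SVP, serves both levels. Each member's transition state is the exo one; the endo paths are not compared here. At B3LYP/def2-SVP, the methyl member has a barrier of 23.2 kcal/mol and the methoxycarbonyl member one of 29.1 kcal/mol: the methyl member has the lower barrier, by 5.9 kcal/mol. At B3LYP-D3(BJ)/def2-SVP the barrier is 16.2 kcal/mol for the methyl member and 22.1 kcal/mol for the methoxycarbonyl member; the gap is 5.9 kcal/mol, and the lower barrier is the methyl member's. Between B3LYP/def2-SVP and B3LYP-D3(BJ)/def2-SVP the two barriers move by -7.0 kcal/mol (the methyl member) and -7.0 kcal/mol (the methoxycarbonyl member); the gap, the methoxycarbonyl member's barrier less the methyl member's, stays at +5.9 kcal/mol: unchanged to the tenth. Taking the counted pairs of the class together, 509 pairs of 516 reactions, 7.2 kcal/mol is the median size of a barrier's move and 0.3 kcal/mol that of a gap's; eight of ten gaps move by 0.8 kcal/mol or less; the order that is called at B3LYP/def2-SVP, in 349 pairs, stands at B3LYP-D3(BJ)/def2-SVP in 322, is turned round in 2 and is too close to call in 25; this pair is among those counted. If a further pair of this class is in question, the gap at B3LYP/def2-SVP stands for the gap at B3LYP-D3(BJ)/def2-SVP, give or take 0.8 kcal/mol in eight cases of ten; a single barrier is another matter: its median move, 7.2 kcal/mol, is at least twice the gap's, 0.3 kcal/mol; none of these numbers says how accurate either level is. This pair's gap moves by 0.0 kcal/mol, within the allowance of 0.8 kcal/mol; and the order stands: the lower barrier is the methyl member's at B3LYP/def2-SVP and at B3LYP-D3(BJ)/def2-SVP.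

How often such an estimate holds was counted on some computed cases of the class; for further cases it may hold less often.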